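The bonds to make and break can be read from `CCC[S:1][O:7][CH2:9][C:3]#[C:6]C(F)(F)F>>CCC[S@@:1](=[O:7])[C:6](C(F)(F)F)=[C:3]=[CH2:9]`: C6-S1 forms at the alkyne, and C9-O7 breaks at the methylene carbon. The starting material is an open chain with no ring in it. An unbranched propyl group of three carbons sits on S1, and S1 has one other neighbour, O7, held by a single bond. O7 is joined in turn to C9, a methylene carbon with two hydrogens. C9 carries the alkyne carbon C3, and C3 is triple-bonded to C6. The end carbon C6 bears a trifluoromethyl group, which puts three fluorines one atom away from a reacting carbon. At the transition state, S1, O7, C9, C3 and C6 make up a ring of five atoms. In the product, C3-C9 rises to a double bond, O7-S1 rises to a double bond, and C6-C3 drops to a double bond. C3 is now the middle carbon of an allene with its methylene end at C9, and C6 bears sulfur at the other end.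

For this reaction's class there is a card (the numbers of one class's reactions, counted together), made from 35 reactions that we computed ourselves; as drawn, each is a [2,3]-sigmatropic rearrangement of a propargylic sulfenate to an allenyl sulfoxide; they all start from a propargylic methanesulfenate with a group on the alkyne's end carbon or the carbon that bears oxygen, or a propargylic sulfenate with a group on the alkyne's end carbon and a CH2 group on sulfur. Energies are electronic energies at ωB97M-V/def2-TZVP//B3LYP-D3(BJ)/def2-SVP in the gas phase; a barrier counts from the minimum at the reactant end of the path. The barriers on the card centre on a median of 22.0 kcal/mol and, for eight of ten, stay between 15.6 kcal/mol and 23.9 kcal/mol. The card checks itself: one member is left out and estimated by the median of the rest, and so each in turn; the mean miss is 1.9 kcal/mol, and 74% of the members are met within two kcal/mol. The estimate for this reaction is 22.1 kcal/mol: the median of the members beside it. This reaction's own calculation finds a barrier of 15.5 kcal/mol. Held against the range that eight in ten of the card's barriers fill, this barrier lies at its lower edge, within 0.1 kcal/mol of that end. The estimate came out 6.6 kcal/mol too high, a miss larger than the card's mean error of 1.9 kcal/mol. At the saddle point, the card has C6-S1 between 2.08 Å and 2.57 Å in eight of ten reactions and estimates 2.31 Å; calculated: 2.04 Å; the card has C9-O7 between 1.77 Å and 1.97 Å in eight of ten reactions and estimates 1.93 Å; calculated: 1.76 Å.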